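The first molecule, `[H]/[N:2]=[N:6]/[C:4](N)=[N:3]/[H]`, is a chain of four atoms: N2 is doubly bonded to N6, N6 is singly bonded to C4, and C4 is doubly bonded to N3. N2 and N3 each carry one hydrogen, and C4 also bears an amino group. The second molecule, `C[C:8](C)=[CH2:1]`, has a double bond between C8, which carries two methyl groups, and C1, a plain methylene end.

Which atoms have to meet? In the product `C[C:8]1(C)[N:6]([NH-:2])[C:4](N)=[NH+:3][CH2:1]1` the methylene carbon is attached to the imine nitrogen and the dimethyl carbon to the inner azo nitrogen. So C1-N3 forms and C8-N6 forms. C8-C1 drops to a single bond, and N6-N2 drops to a single bond as well.

What is left of the charges? As drawn, the product is a five-membered ring that holds a positive formal charge on N3, while N2 hangs outside the ring with a negative formal charge.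

What does the saddle point look like? Five of the six labelled atoms, C1, N3, C4, N6 and C8, form a ring there, and N2 stays outside it, so the changing bond N6-N2 lies outside the ring. The structures of the saddle point and of the minima on both sides were optimised at B3LYP-D3(BJ)/def2-SVP in the gas phase; each other level enters as a single point on those structures.

How high is the barrier, and how does the number differ from one level to another? A convention comes before any energy: unless something else is named, an energy here is an electronic energy at B3LYP-D3(BJ)/def2-SVP in the gas phase, and a barrier is counted from the separated molecules.

As for the heights, keeping the structures of the saddle point and of the minima on both sides as B3LYP-D3(BJ)/def2-SVP gave them, the barrier in electronic energy above the separated molecules in the gas phase is 26.4 kcal/mol at B3LYP-D3(BJ)/def2-SVP, 33.8 kcal/mol at B3LYP/def2-SVP, 38.1 kcal/mol at M06-2X/def2-TZVP and 38.8 kcal/mol at ωB97M-V/def2-TZVP.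

What does the dispersion term contribute at the level of the geometries? In the calculation, at B3LYP-D3(BJ)/def2-SVP, in electronic energy, the D3(BJ) dispersion term lowers the barrier, counted from the separated molecules, by 7.4 kcal/mol.

What are the shifts against the level of the geometries? For the one triple-zeta level, in electronic energy in the gas phase, the change from B3LYP-D3(BJ)/def2-SVP to M06-2X/def2-TZVP//B3LYP-D3(BJ)/def2-SVP raises the barrier, counted from the separated molecules, by 11.7 kcal/mol.

For the other, in electronic energy in the gas phase, the change from B3LYP-D3(BJ)/def2-SVP to ωB97M-V/def2-TZVP//B3LYP-D3(BJ)/def2-SVP raises the barrier, counted from the separated molecules, by 12.4 kcal/mol.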